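The case under discussion is a five-membered carbon ring with one substituent, a methyl carbonate group, bound through oxygen to the one saturated ring carbon. The step is drawn as `COC(=O)O[C@H:5]1[CH:8]=[CH:7][CH:3]=[CH:2]1>>COC(=O)O[C:5]1=[CH:8][CH:7]=[CH:3][CH2:2]1`. The labels place that substituted carbon at C5, which also bears the hydrogen H5 and is bonded to C2 and C8 in the ring. C2 and C8 are thus the two atoms next to the carbonate-bearing centre, and each is one end of the diene: C2 is double-bonded to C3, C8 is double-bonded to C7, and a single bond joins C3 to C7. C2, C3, C7 and C8 each carry one hydrogen and no further group.

Setting the two sides of the drawing against each other shows what has to happen. The carbonate group stays on C5, and no bond inside it changes. The former H5 stands on C2 in the product, so C2 has become the saturated ring carbon, with two hydrogens, and C5 has become a carbon of a double bond that still carries the carbonate oxygen. The H5-C5 bond breaks and the H5-C2 bond forms in the same step. The double bonds have to shift with it: C5-C8 rises to a double bond and C7-C3 rises to a double bond, whereas C8-C7 drops to a single bond and C3-C2 drops to a single bond. The five ring carbons stay joined in the same sequence, and the product is again a diene in a five-membered ring, now with the substituent on one of its double-bond carbons.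

What remains open in the drawing is the height of the saddle point that takes H5 from C5 to C2. Energies are electronic, at B3LYP-D3(BJ)/def2-SVP; the barrier is counted from the minimum at the reactant end of the path; each number in a solvent rests on single points at the gas-phase geometries and is set against the gas phase; 0.5 kcal/mol or less counts as about the same. For this passage the calculation arrives at a barrier of 25.8 kcal/mol in the gas phase. With the conductor-like model, acetonitrile raises the barrier by 0.2 kcal/mol; toluene raises it by 0.1 kcal/mol: both count as about the same as in the gas phase. With SMD, acetonitrile lowers the barrier by 0.3 kcal/mol; toluene lowers it by 0.2 kcal/mol: both count as about the same as in the gas phase. For each solvent the two continuum models, the conductor-like one and SMD, give barriers within 0.5 kcal/mol of each other. The charges are IAO charges. The named atoms are the five ring carbons C5, C8, C7, C3 and C2 and the migrating hydrogen H5; at them the H5-C5 bond breaks, the H5-C2 bond forms, C5-C8 and C7-C3 rise to double bonds, and C8-C7 and C3-C2 drop to single bonds. Signs aside, the named atoms bear 0.34 e more charge at the transition state than at the reactant end of the path. Of every 100 steps computed alike whose named atoms bear over 0.10 e more charge, signs aside, at the transition state, acetonitrile in the conductor-like model lowers the barrier in 64, leaves it about the same in 20 and raises it in 16: this step is one of the 20 with about the same barrier; in SMD acetonitrile leaves this step's barrier about the same.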